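Question: how high is the barrier of the step `CC(C)C/[C:2]([CH3:4])=[CH:5]/[CH:9]=[O:3]>>CC(C)C[C:2](=[CH2:4])/[CH:5]=[CH:9]\[OH:3]`, and by how much does that barrier differ from one level of theory to another?

The bond H4-O3 has to form and the bond H4-C4 has to break. H4 starts on C4, the methyl carbon attached to C2, and it ends on O3, the oxygen attached to C9. Between these two ends runs the chain of C2, C5 and C9, and along it the drawn double bonds move by one place. C4-C2 rises to a double bond and C5-C9 rises to a double bond. C2-C5 drops to a single bond and C9-O3 drops to a single bond. The branched alkyl chain on C2 stays the same in both drawings. The carbonyl group of the reactant has become a hydroxyl group on a carbon-carbon double bond. The step drawn here, read from left to right, is a [1,5] sigmatropic shift of hydrogen from a methyl group, cis to the carbonyl group, to the oxygen of an enone or enal, giving a dienol.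

The saddle point of this step and the minima on both sides were optimised at B3LYP-D3(BJ)/def2-SVP in the gas phase. Two further levels, B3LYP/6-31G(d) and ωB97M-V/def2-TZVP, enter as single points on those geometries. Unless something else is named, an energy here is an electronic energy at B3LYP-D3(BJ)/def2-SVP in the gas phase, and a barrier is counted from the reactant at its lowest located minimum.

Two things are open. What does going from the geometry's own level to each of the other two do to the barrier? And what barrier stands at each level?

The shifts come level by level. Set against B3LYP-D3(BJ)/def2-SVP, B3LYP/6-31G(d)//B3LYP-D3(BJ)/def2-SVP raises the barrier, counted from the reactant at its lowest located minimum, by 3.7 kcal/mol, both in electronic energy in the gas phase. Now the second single-point level. Set against B3LYP-D3(BJ)/def2-SVP, ωB97M-V/def2-TZVP//B3LYP-D3(BJ)/def2-SVP raises the barrier, counted from the reactant at its lowest located minimum, by 2.1 kcal/mol, both in electronic energy in the gas phase.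

With both shifts in hand, the barriers themselves can be stated. Keeping the structures of the saddle point and of the minima on both sides as B3LYP-D3(BJ)/def2-SVP gave them, the barrier in electronic energy above the reactant at its lowest located minimum in the gas phase is 27.5 kcal/mol at B3LYP-D3(BJ)/def2-SVP, 31.2 kcal/mol at B3LYP/6-31G(d) and 29.6 kcal/mol at ωB97M-V/def2-TZVP.

What energy separates the two sides of the step? Starting from the geometry's own level, the calculation gives a 12.0 kcal/mol reaction energy in electronic energy between the separate, relaxed molecules of the two sides at B3LYP-D3(BJ)/def2-SVP in the gas phase. Next comes a 16.5 kcal/mol reaction energy in electronic energy between the separate, relaxed molecules of the two sides at B3LYP/6-31G(d)//B3LYP-D3(BJ)/def2-SVP in the gas phase. The third value is a 10.5 kcal/mol reaction energy in electronic energy between the separate, relaxed molecules of the two sides at ωB97M-V/def2-TZVP//B3LYP-D3(BJ)/def2-SVP in the gas phase.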